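In the step `[N-:4]=[N+:3]=[O:8].C[C:2]#[C:7]c1cccc(F)c1>>C[c:2]1[o:8][n:3][n:4][c:7]1-c1cccc(F)c1`, which bonds change between the labelled atoms, and what barrier does the calculation give for it? The alkyne carbon C2 carries a methyl group, and the alkyne carbon C7 carries a phenyl ring with a fluorine at its meta position. Nitrous oxide is a chain of three atoms, N4, N3 and O8, with the formal negative charge on the end atom N4 and the formal positive charge on the middle atom N3.

As drawn, from left to right, this step is a 1,3-dipolar cycloaddition of nitrous oxide to an alkyne.

The two ends of the chain bond to the two alkyne carbons: O8-C2 forms at the methyl-bearing carbon and N4-C7 forms at the carbon bearing the fluorophenyl ring. As drawn, C2-C7 drops to a double bond and O8-N3 drops to a single bond. What is new in the product is a ring of five atoms, C2, O8, N3, N4 and C7, in which C2 bears its methyl group beside O8 and C7 bears its fluorophenyl ring beside N4, with the formal charges gone.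

The geometries come from B3LYP-D3(BJ)/def2-SVP; the barriers, electronic energies in the gas phase, count from the separated molecules.

Between B3LYP-D3(BJ)/def2-SVP and B3LYP-D3(BJ)/def2-TZVP this step's barrier moves by +3.4 kcal/mol: from 24.8 kcal/mol to 28.2 kcal/mol.

That move has a median of +3.2 kcal/mol in its class (119 steps computed alike) and runs from +2.9 kcal/mol to +3.5 kcal/mol in eight of ten: this step lies inside that span.

For a next step of this class computed alike, add the class's median to its barrier at B3LYP-D3(BJ)/def2-SVP and allow 0.3 kcal/mol either way for the barrier at B3LYP-D3(BJ)/def2-TZVP: the sum lay that near in eight of ten or more of the steps counted.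

The bare distance between this step's two barriers is 3.4 kcal/mol; adding the median gives 28.0 kcal/mol and leaves 0.2 kcal/mol: within the allowance.

This step is one of the 119 steps counted.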